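At the reactant end of the path stand two partners. One is `COC(=O)[N-:2][N+:5](C)=[CH2:1]`: N2 carries the negative formal charge and the methoxycarbonyl group, N5 carries the positive formal charge and a methyl group, and C1 is a methylene end joined to N5 by a double bond. The other is `COB(OC)[C:7]#[CH:9]`: C7 and C9 are joined by a triple bond, C7 carries a boron atom with its two methoxy groups, and C9 carries a hydrogen. The drawn product is `COB(OC)[C:7]1=[CH:9][CH2:1][N:5](C)[N:2]1C(=O)OC`. The step drawn here, read from left to right, is a 1,3-dipolar cycloaddition of an azomethine imine to an alkyne.

Reading the two sides against each other, two bonds form: C1-C9 and N2-C7. The ring of the product has five members, three carbons and two nitrogens. In that ring C1-N5 drops to a single bond, and C7 and C9 are joined by a double bond. Boron stays on C7, the methoxycarbonyl group on N2 and the methyl group on N5. The drawing leaves three matters open: the place of the transition state on the path, its height, and the order in which the two new bonds change.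

Throughout, the level is B3LYP-D3(BJ)/def2-SVP in the gas phase and the energies are given in electronic energy, unless something else is named; a barrier is counted from the complex of the two partners. In what comes, by bond order is meant the Wiberg bond order in the IAO basis.

The atoms to look at are C1 with C9 and N2 with C7. The point at 3% of the stretch of the path in which the bonds change has an electronic energy at B3LYP-D3(BJ)/def2-SVP in the gas phase of 4.8 kcal/mol above the complex of the two partners, with 2.62 Å for C1-C9 (bond order 0.08), 2.71 Å for N2-C7 (0.05).

Where on the way does the transition state lie? The transition state lies at 29% of the stretch of the path in which the bonds change. The climb to this saddle point is a barrier in electronic energy above the complex of the two partners at B3LYP-D3(BJ)/def2-SVP in the gas phase that comes to 9.6 kcal/mol. Beside it stands a barrier in electronic energy above the complex of the two partners at ωB97M-V/def2-TZVP//B3LYP-D3(BJ)/def2-SVP in the gas phase that comes to 12.9 kcal/mol.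

How far have the two forming bonds come at that saddle point? At the transition state the two forming bonds stand, on average, at 27% of their change in bond order; under 40% counts as early and over 60% as late, so it is early; the per cent of the stretch measures something else, the place on the way. Which of C1-C9 and N2-C7 has come further there? At the transition state, N2-C7 is less advanced than C1-C9.

Do the two bonds change together, or one after the other? Along the path C1-C9 changes before N2-C7. C1-C9 has made half of its change by 35% of the stretch of the path in which the bonds change, and N2-C7 has made half of its change by 67% of that stretch. The path runs in one stage.

Now look again at C1-C9 and N2-C7, at the close of the stretch. The point at 100% of the stretch of the path in which the bonds change has an electronic energy at B3LYP-D3(BJ)/def2-SVP in the gas phase of 34.9 kcal/mol below the complex of the two partners, with 1.52 Å for C1-C9 (bond order 0.99), 1.52 Å for N2-C7 (0.97). At 100% of that stretch the path is not yet at its end: the energy there lies 14.7 kcal/mol above the minimum at the product end of the path. The step as a whole has a reaction energy of -49.6 kcal/mol in electronic energy between the minima at the two ends of the path at B3LYP-D3(BJ)/def2-SVP in the gas phase.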